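`CC[C:2]1=[CH:8][C:9](=O)[C@H:4]1Cl`

Only one bond has to break here, C9-C4, the ring bond between the ketone carbon and the carbon that carries the chlorine. No bond has to form between atoms that start apart. The other changes sit on bonds that stay in place: C9-C8 rises to a double bond, C2-C4 rises to a double bond, and C8-C2 drops to a single bond.

When I plan around a small ring, I draw both ends and count what moved. The starting material is `CC[C:2]1=[CH:8][C:9](=O)[C@H:4]1Cl`, a four-membered ring of C2, C8, C9 and C4. C2 carries the ethyl group and is double-bonded to C8, which carries one hydrogen. C9 is the ketone carbon. C4 holds a chlorine and a hydrogen, is joined to both C2 and C9, and is a stereocentre as drawn. All four ring bonds appear in that count of changes: one goes, and three stay with a new order.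

The other end is `CC/[C:2]([CH:8]=[C:9]=O)=[CH:4]/Cl`, an open chain. The ethyl group is still on C2, the oxygen is still on C9, and the chlorine is still on C4. C8, C9 and the oxygen now make up a ketene unit, and C4 is the chlorine-bearing end of an alkene, with its stereo information now drawn at the C2-C4 double bond. The two drawings hold the same atoms, so nothing has to be added or taken away.

The step drawn here, read from left to right, is an electrocyclic ring opening of a cyclobutenone to a vinylketene.

For a chemist who wants to make or keep either compound, a few things are open. How high is the climb from the ring to the transition state? Where does the transition state lie in the stretch where the bonds change? Where is the breaking bond at the middle of its change? In how many stages do the bonds change? And how does the open chain stand in energy against the ring?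

What follows is electronic energy at B3LYP-D3(BJ)/def2-SVP in the gas phase wherever nothing else is named, with each barrier counted from the minimum at the reactant end of the path. The bond orders are of Wiberg's kind, in the IAO basis.

The bond to keep an eye on is C9-C4, the one that has to part, with its length and its bond order side by side. 26% into the stretch of the path in which the bonds change, the electronic energy at B3LYP-D3(BJ)/def2-SVP in the gas phase stands at 24.4 kcal/mol above the minimum at the reactant end of the path; C9-C4 is 1.88 Å long (bond order 0.69).

Now go on to the middle of the change in that bond. C9-C4 is half changed at 48% of the stretch of the path in which the bonds change.

Next comes the top of the climb. The transition state comes at 57% of that stretch. Judged by how far the bond changes have come, the transition state is late. The climb itself comes out as a barrier of 33.7 kcal/mol in electronic energy above the minimum at the reactant end of the path at B3LYP-D3(BJ)/def2-SVP in the gas phase, with a barrier of 36.2 kcal/mol in electronic energy above the minimum at the reactant end of the path at ωB97M-V/def2-TZVP//B3LYP-D3(BJ)/def2-SVP in the gas phase beside it.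

As for the number of stages, along the path the bonds change in one stage.

Now cross to the other side of the top and look again at the same pair of atoms, C9 and C4. 98% into the stretch of the path in which the bonds change, the electronic energy at B3LYP-D3(BJ)/def2-SVP in the gas phase stands at 22.4 kcal/mol above the minimum at the reactant end of the path; C9-C4 is 2.53 Å long (bond order 0.11). At 98% of that stretch the path is not yet at its end: the energy there lies 25.4 kcal/mol above the minimum at the product end of the path. The whole step has a -3.0 kcal/mol reaction energy in electronic energy between the minima at the two ends of the path at B3LYP-D3(BJ)/def2-SVP in the gas phase.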